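What has to be made and what has to be broken to get from the left side to the right side of `CC(=O)OC[C:4]#[N+:5][N-:1][C:9](c1ccccc1)=[O:7]>>CC(=O)OC[c:4]1[n:5][n:1][c:9](-c2ccccc2)[o:7]1`?

The step drawn here, read from left to right, is a ring closure of an N-acyl nitrile imine to a 1,3,4-oxadiazole.

Let us take the bonds one at a time. One bond has to be made, C4-O7, and no bond breaks outright; the other three changes are changes of bond order. C9-O7 is a double bond in the reactant, and it drops to a single bond. N1-C9 is a single bond in the reactant, and it rises to a double bond. C4-N5 is drawn as a triple bond in the reactant, and it is a double bond once the product ring is written with alternating bonds.

Now look at the atoms that carry these bonds. In the reactant they form an open chain of five atoms, running from C4 through N5, N1 and C9 to O7. C4 sits at one end and bears a methylene group, and the oxygen on that methylene belongs to an acetate ester. N5 carries a formal positive charge and has C4 and N1 as its two neighbours. N1 carries a formal negative charge and has N5 and C9 as its two neighbours. C9 is a carbonyl carbon, and besides N1 and O7 it bears a phenyl ring. O7 is the carbonyl oxygen at the other end of the chain, and C9 is its only neighbour.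

C4-O7 joins the two ends of that chain, so a five-membered ring closes. The product has this new ring and no formal charges; C4 keeps the methylene with its ester, and C9 keeps the phenyl ring.

Both barriers count from the reactant at its lowest located minimum, at B3LYP-D3(BJ)/def2-SVP in the gas phase, with geometries and harmonic frequencies of that level; in this class one molecule passes through the saddle point. Zero-point energy is what a molecule's vibrations keep at absolute zero; a barrier takes in its change from starting point to saddle point. The barrier goes from 6.6 kcal/mol in electronic energy to 6.1 kcal/mol with zero-point energy: by -0.5 kcal/mol. 97 reactions of the class are counted: their median correction is -0.4 kcal/mol, and four of five run from -0.5 kcal/mol to -0.3 kcal/mol. For a further reaction of the class: its electronic barrier less 0.4 kcal/mol, margin 0.1 kcal/mol: enough in at least four of five counted reactions. What the median correction gives here, 6.2 kcal/mol, misses the computed 6.1 kcal/mol by 0.1 kcal/mol: inside the margin.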